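`C[S@+:7]([CH2:6][C:8](C1CC1)=[CH2:3])[CH2-:9]`

The bond to make is C3-C9 and the bond to break is C6-S7, in `C[S@+:7]([CH2:6][C:8](C1CC1)=[CH2:3])[CH2-:9]>>C[S:7][CH2:9][CH2:3][C:8](C1CC1)=[CH2:6]`. As drawn, from left to right, this step is a [2,3]-sigmatropic rearrangement of an allylic sulfonium or ammonium ylide. The reactant, `[CH2:3]=[C:8]([CH2:6][S@+:7]([CH2-:9])C)C1CC1`, has a positive charge on S7 and a negative charge on C9, a carbon bonded to S7. S7 also bears a methyl group and C6, a methylene carbon joined to C8. C8 bears a cyclopropyl group and is double-bonded to the terminal methylene carbon C3. In the step, C3-C9 forms and C6-S7 breaks; C3-C8 drops to a single bond and C8-C6 rises to a double bond. At the saddle point the reacting atoms form a ring of five atoms. The product, `[CH2:6]=[C:8]([CH2:3][CH2:9][S:7]C)C1CC1`, is a neutral thioether: C9 now bears S7 and C3, and C6 is the terminal methylene carbon of the new double bond. Barriers from the reactant at its lowest located minimum, in electronic energy, in the gas phase, on geometries optimised at B3LYP-D3(BJ)/def2-SVP. The barrier of this step: 1.7 kcal/mol at B3LYP/def2-SVP; 2.1 kcal/mol at B3LYP-D3(BJ)/def2-SVP; the move, +0.4 kcal/mol. In its class 67 steps are computed alike, median move -0.6 kcal/mol; eight of ten moves range from -1.4 kcal/mol to +0.2 kcal/mol: this step lies over the upper end of that span. The class's median move, -0.6 kcal/mol, is smaller than the allowance, so it is the allowance that counts; the B3LYP-D3(BJ)/def2-SVP barrier of a next step computed alike is estimated from its B3LYP/def2-SVP barrier by adding the class's median, and 0.8 kcal/mol is the allowance: among the steps counted the allowance covered eight of ten or more. Left as it stands, this step's 1.7 kcal/mol at B3LYP/def2-SVP lies 0.4 kcal/mol from its barrier at B3LYP-D3(BJ)/def2-SVP; the sum with the median is 1.1 kcal/mol, 1.0 kcal/mol the distance left: outside the allowance; here the barrier at B3LYP/def2-SVP taken as it is lies nearer than the sum. The 67 steps counted do not include this step.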